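`[H]/N=[CH:3]/[CH3:4].CN(N)[N:5]=[CH2:1]`

The bonds to be made and broken at C1, N5, C3 and C4 can all be read from the drawn reaction: `[H]/N=[CH:3]/[CH3:4].CN(N)[N:5]=[CH2:1]>>N=[C:3]=[CH2:4].CN(N)[NH:5][CH3:1]`. What changes in this step is this: a carbon-hydrogen bond forms, a hydrogen-nitrogen bond forms, two carbon-hydrogen bonds break, a carbon-carbon single bond becomes a double bond and a carbon-nitrogen double bond becomes a single bond; the class of this step holds steps that start from two molecules, taken from a public data set and computed anew, that share one pattern of such changes with it. The class takes in which changing bonds share an atom and leaves out all else in a structure; in size the members go up to 9 non-hydrogen atoms. The molecule `[H]/N=[CH:3]/[CH3:4]` is a small imine. Its carbon C3 bears the doubly bonded nitrogen, which carries a hydrogen of its own, along with H3 and the methyl carbon C4, and H4 is one of the three hydrogens on C4. The other molecule, `[CH2:1]=[N:5]N(C)N`, has a methylene end, C1, double-bonded to N5, and N5 is joined to another nitrogen that carries a methyl group and an amino group. H3 passes from C3 to N5: C3-H3 breaks and N5-H3 forms. H4 passes from C4 to C1: C4-H4 breaks and C1-H4 forms. C4-C3 rises to a double bond, and C1-N5 drops to a single bond. At the saddle point, C1, N5, H3, C3, C4 and H4 make up a ring of six atoms. New in `[CH2:4]=[C:3]=N` is a carbon C3 double-bonded to both C4 and its nitrogen; new in `[CH3:1][NH:5]N(C)N` are a methyl carbon C1 and a hydrogen on N5. On geometries from B3LYP-D3(BJ)/def2-SVP throughout: electronic energies in the gas phase, with barriers from the separated molecules. Between M06-2X/def2-TZVP and ωB97M-V/def2-TZVP this step's barrier moves by +1.4 kcal/mol: from 65.0 kcal/mol to 66.4 kcal/mol. Among the 54 steps of its class computed alike the median move is +1.1 kcal/mol; between +0.3 kcal/mol and +1.8 kcal/mol lie eight of ten: this step lies inside that span. For a next step of this class computed alike, add the class's median to its barrier at M06-2X/def2-TZVP and allow 0.8 kcal/mol either way for the barrier at ωB97M-V/def2-TZVP: the sum lay that near in eight of ten or more of the steps counted. Left as it stands, this step's 65.0 kcal/mol at M06-2X/def2-TZVP lies 1.4 kcal/mol from its barrier at ωB97M-V/def2-TZVP; once the median is added the distance is 0.3 kcal/mol (the sum: 66.1 kcal/mol): within the allowance. This step is itself among the 54 steps counted.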